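Start with what each reacting atom carries in `Fc1c(F)c(F)c([C:6]#[N+:2][S-:8])c(F)c1F.C[C:4]#[C:3]Br>>C[c:4]1[c:6](-c2c(F)c(F)c(F)c(F)c2F)[n:2][s:8][c:3]1Br`. On the left stands the nitrile sulfide `Fc1c(F)c(F)c([C:6]#[N+:2][S-:8])c(F)c1F`, a chain of three atoms, C6, N2 and S8, with a triple bond drawn between C6 and N2, the plus charge on N2 and the minus charge on S8. C6 bears a pentafluorophenyl ring: six ring carbons, five of them with a fluorine and the sixth joined to C6, so both ring positions next to that attachment hold fluorine. S8 is the end of the chain and carries nothing else. The partner `C[C:4]#[C:3]Br` is a small alkyne with a triple bond between C4 and C3. C4 bears a methyl group and C3 a bromine atom, and neither carbon has a hydrogen. The two ends of the alkyne differ, and so do the two ends of the chain: one is a carbon with an aryl ring, the other a bare sulfur.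

The step drawn here, read from left to right, is a 1,3-dipolar cycloaddition of a nitrile sulfide to an alkyne.

The drawn product `C[c:4]1[c:6](-c2c(F)c(F)c(F)c(F)c2F)[n:2][s:8][c:3]1Br` tells which end meets which. C6 bonds to C4, the carbon with the methyl group, and S8 bonds to C3, the carbon with the bromine, so C6-C4 and S8-C3 are the two new bonds. No bond breaks. C6-N2 and C4-C3, both triple as drawn on the left, stay in place as bonds of the product ring, and the computed bond order of each goes down between the ends of the step. The nitrogen-sulfur link of the nitrile sulfide stays as well. The product is an isothiazole, a five-membered ring that runs C4, C6, N2, S8, C3 and back to C4. Every atom of the two starting molecules ends up in this one product. The methyl group on C4 now stands between the pentafluorophenyl ring on C6 and the bromine on C3. The bromine sits on the ring carbon bonded to sulfur, and the pentafluorophenyl ring sits on the ring carbon bonded to nitrogen. N2 and S8 carry no group in the product.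

A bond's progress is the share made of its change in Wiberg bond order from end to end of the path; the energies, electronic, in the gas phase, at B3LYP-D3(BJ)/def2-SVP, count from the complex of the two partners. This step's barrier is 18.7 kcal/mol and its reaction energy -73.6 kcal/mol. The saddle point in numbers: C6-C4 2.41 Å (bond order 0.19) and S8-C3 2.67 Å (bond order 0.23). There the two forming bonds have come 18% of their way on the mean; in its class, 205 steps computed alike, the median is 18% and eight of ten lie between 16% and 20%: this step lies inside that span. Cut in two at their median reaction energy, -75.4 kcal/mol, these steps part so: the more downhill half has its saddle points at a median of 17%, the other half at 19%: in this class the bonds have come less far at the saddle points of the more downhill steps; this step is of the less downhill half. Three classes, computed alike and ordered by their median reaction energies, each with that median and, behind it, the median of how far the bonds have come at its saddle points: this step's own class, 205 steps: -75.4 kcal/mol, 18%; 54 steps of the kind a ring closure of an alpha-diazoimine to a 1,2,3-triazole: -22.4 kcal/mol, 20%; 54 steps of the kind an ester pyrolysis (syn elimination of an acid from a carboxylic or carbonic ester): +9.6 kcal/mol, 53%. Within 2 points of the median of this step's class: there lie eight of ten or more of its steps, and so much a next step of the class has to allow for; less far the more downhill that next step is. B3LYP-D3(BJ)/def2-SVP puts this step's reaction energy too high: on the same geometries ωB97M-V/def2-TZVP gives -85.2 kcal/mol. At ωB97M-V/def2-TZVP the median reaction energy for this step's class would be about -83 kcal/mol in place of -75.4 kcal/mol.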